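A: Start from the bonds. In `C[CH2:7][NH:2][CH:4](O)[CH2:6]O` the bond C7-H7 breaks, the bond C4-C6 breaks, and the new bond C6-H7 forms. H7 leaves the ethyl carbon C7 and ends up on the methylene carbon C6.

B: So C6 departs with its hydroxyl group and with H7. What does that make?

A: It makes `CO`. The rest of the chain is `C/[CH:7]=[NH+:2]/[CH-:4]O`, drawn with a double bond between C7 and N2, a positive formal charge on N2 and a negative one on C4.

B: One neutral molecule turns into two, and one of them is drawn with separated charges. C7 and C6 are not neighbours either: N2 and C4 lie between them in the chain. Where were the structures found?

A: The saddle point and the minima on both sides were optimised at B3LYP-D3(BJ)/def2-SVP in the gas phase. Every other level is a single point on those structures.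

B: Then I have three questions. How high is the barrier at the level of the geometries? What do the other levels give on the same structures? And where does the product end lie?

A: The convention comes before any number: energies are given in electronic energy at B3LYP-D3(BJ)/def2-SVP in the gas phase, unless something else is named, and a barrier is counted from the minimum at the reactant end of the path.

B: Good. Now the barrier.

A: For this step the calculation finds a 72.5 kcal/mol barrier in electronic energy above the minimum at the reactant end of the path at B3LYP-D3(BJ)/def2-SVP in the gas phase.

B: And the product end of the path?

A: There the same calculation has a reaction energy in electronic energy between the minima at the two ends of the path at B3LYP-D3(BJ)/def2-SVP in the gas phase that comes to 47.4 kcal/mol.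

B: Take next the level that differs only in the dispersion term.

A: The single points yield a 73.4 kcal/mol barrier in electronic energy above the minimum at the reactant end of the path at B3LYP/def2-SVP//B3LYP-D3(BJ)/def2-SVP in the gas phase. As for the shift, set against B3LYP-D3(BJ)/def2-SVP, B3LYP/def2-SVP//B3LYP-D3(BJ)/def2-SVP moves the barrier, counted from the minimum at the reactant end of the path, by 0.9 kcal/mol, which counts as about the same, both in electronic energy in the gas phase.

B: Its reaction energy?

A: The two end minima are separated by a reaction energy in electronic energy between the minima at the two ends of the path at B3LYP/def2-SVP//B3LYP-D3(BJ)/def2-SVP in the gas phase that comes to 46.3 kcal/mol.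

B: That leaves the third level, with another basis set as well.

A: On the unchanged structures it comes out as an 82.9 kcal/mol barrier in electronic energy above the minimum at the reactant end of the path at M06-2X/def2-TZVP//B3LYP-D3(BJ)/def2-SVP in the gas phase. For the product end it has a reaction energy in electronic energy between the minima at the two ends of the path at M06-2X/def2-TZVP//B3LYP-D3(BJ)/def2-SVP in the gas phase that comes to 56.0 kcal/mol.

B: And the shift of the barrier against the level of the geometries?

A: Set against B3LYP-D3(BJ)/def2-SVP, M06-2X/def2-TZVP//B3LYP-D3(BJ)/def2-SVP raises the barrier, counted from the minimum at the reactant end of the path, by 10.5 kcal/mol, both in electronic energy in the gas phase.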